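Question: for the step `C=[C:4]=[C:6](N)[N:8](N)[CH:1](C)N>>C=[C:4](/[C:6](N)=[N:8]\N)[C@@H:1](C)N`, what would a reader of the bare structures forecast for the barrier, for the two partial bonds and for the position of the transition state, and what does the calculation give?

The forecaster thought of a shift of a saturated carbon from one terminus of a three-atom chain to the other. It reasoned that the migrating carbon would have to hover above that chain, bound weakly to both termini. The forecaster judged that the orbital match for such a transfer would be poor, and that this should keep the barrier high. It argued that the amino and methyl groups on the migrating carbon would stabilise positive charge developing there. It reasoned that the fragment left behind could carry negative charge spread over nitrogen and carbon. The forecaster pictured a polarised arrangement like an ion pair, and it expected this to bring the barrier down somewhat. It expected a high barrier all the same, since a carbon-nitrogen bond would be largely broken while the new carbon-carbon bond would be only partly made. Both partial bonds were expected to be stretched past normal lengths, and the forming one was expected to be the longer of the two. The forecaster concluded that the transition state would be central.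

Now the structures as drawn. The reactant is `C=[C:4]=[C:6](N)[N:8](N)[CH:1](C)N` and the product is `C=[C:4](/[C:6](N)=[N:8]\N)[C@@H:1](C)N`. In the reactant C1, which bears a methyl group and an amino group, is bonded to N8. C4 is the middle carbon of the allene unit, and C6 bears an amino group. Between reactant and product C1-N8 breaks and C1-C4 forms. C6-C4 drops to a single bond, and C6-N8 rises to a double bond. The reacting atoms C1, N8, C6 and C4 form a ring of four atoms at the transition state.

How long are the two partial bonds in that ring? The calculation gives lengths of 2.48 Å for C1-N8 and 2.65 Å for C1-C4 at the transition state. One convention is needed for what comes next: by bond order is meant the Wiberg bond order in the IAO basis, by charge the IAO charge, at B3LYP-D3(BJ)/def2-SVP on the data set's geometries. The saddle point shows a bond order of 0.20 for C1-N8 at the transition state and a bond order of 0.24 for C1-C4. The two bonds of the chain show a bond order of 1.27 for C6-C4 and a bond order of 1.48 for C6-N8. On how far each partial bond has come: C1-N8 has made 80% of its change in bond order, and C1-C4 has made 24% of its change in bond order. On the pair: the two forming and breaking bonds have made 52% of their change in bond order on average. The charges that the calculation gives are C1 with a charge of 0.09 e, C4 with a charge of -0.28 e and N8 with a charge of -0.26 e.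

The remaining question is how high the saddle point stands, and here a convention applies: unless something else is named, an energy here is an electronic energy at B3LYP-D3/TZVP in the gas phase, and a barrier is counted from the reactant as the data set optimised it on its own. The RGD1 data set reports no path followed from this saddle point at a DFT level; it assigned the saddle point to this reaction with a trained classifier; the energies, at B3LYP-D3/TZVP, are the set's own, and the bond orders and charges are ours, at B3LYP-D3(BJ)/def2-SVP on the set's geometries. The data set lists this step in the opposite direction: the side told here as the reactant is the one that it lists as the product, and the barrier told here is counted from the data set's own energies of the saddle point and of that side. The calculation gives a 50.3 kcal/mol barrier in electronic energy at B3LYP-D3/TZVP in the gas phase (above the reactant as the data set optimised it on its own). For the two sides it gives a -30.2 kcal/mol reaction energy in electronic energy at B3LYP-D3/TZVP in the gas phase (between the molecules of the two sides, each as the data set optimised it on its own). The way back has a reverse barrier of 80.5 kcal/mol in electronic energy at B3LYP-D3/TZVP in the gas phase (above the product as the data set optimised it on its own).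

The verdicts come item by item. On the barrier: the blind forecast of 38.0 kcal/mol for the barrier in electronic energy at B3LYP-D3/TZVP in the gas phase (above the reactant as the data set optimised it on its own) lies 12.3 kcal/mol under the calculated value. On the breaking bond: the blind forecast of 2.10 Å for C1-N8 at the transition state is 0.38 Å shorter than the calculated value. On the forming bond: the forecast of 2.25 Å for C1-C4 is 0.40 Å shorter than the calculated value. On the position of the transition state: the blind forecast that the transition state would be central holds: the transition state is central.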